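We begin with what the forecaster could see: the two structures, the bonds that change, the level, the medium and the question asked. It could see no number of the calculation. So let us put the step on the board as it was drawn: `Clc1ccc([N:4]=[N+:6]=[N-:9])cc1.FC(F)(F)[C:5]#[C:8]C(F)(F)F>>FC(F)(F)[c:5]1[n:4](-c2ccc(Cl)cc2)[n:6][n:9][c:8]1C(F)(F)F`.

As drawn, from left to right, this step is a 1,3-dipolar cycloaddition of an azide to an alkyne.

Partner A is `[N-:9]=[N+:6]=[N:4]c1ccc(Cl)cc1`, which bears N4, N6 and N9, and partner B is `FC(F)(F)[C:5]#[C:8]C(F)(F)F`, which bears C5 and C8.

Let us read the drawing slowly. N4 is bonded to a benzene ring with a chlorine at the opposite position, N6 is the middle nitrogen of the chain, and N9 is its terminal atom, with the formal negative charge. C5 and C8 are the two alkyne carbons, and each bears a trifluoromethyl group. Two bonds must form, N4-C5 and N9-C8. The product as drawn has a five-membered ring.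

Now we follow the forecaster from those structures. The forecaster reasoned that the two trifluoromethyl groups would pull electron density and make the alkyne a good acceptor. It mistook N9 for the nucleophilic end of the dipole and N4 for the weaker end, though in an azide the nucleophilic end is the substituted nitrogen, here N4. From that mistaken premise, the forecaster concluded that donation from the azide into the alkyne should be led by N9. It expected both forming bonds to be long at the saddle point, with N9-C8 the shorter of the pair. The forecaster also expected a central transition state. For the barrier in free energy, it reasoned that an electronic part would be joined by an entropic penalty for bringing two molecules together.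

Now we turn to the calculation, and we start with geometry. The saddle point carries a single imaginary frequency of 339i cm-1. We ask what moves in that mode. N4-C5 makes up 33% of the stretching of the two forming bonds in the imaginary mode, and N9-C8 makes up 67% of the stretching of the two forming bonds in the imaginary mode.

Next come the distances between the reacting atoms. The optimised structure has N4-C5 at 2.20 Å at the transition state. The forecast of 2.30 Å for N4-C5 was 0.10 Å too long, which counts as a hit. At the other end of the azide we find N9-C8 at 2.14 Å. On this distance, the forecast of 2.18 Å for N9-C8 was 0.04 Å too long, which counts as a hit. Side by side, N4-C5 at the transition state, 2.20 Å, is longer than N9-C8, 2.14 Å. For scale, we write down where the path finishes, with N4-C5 at 1.37 Å at the product end of the path and N9-C8 at 1.36 Å.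

Distances alone leave us wanting a second measure. To compare the bonds, by bond order is meant the Wiberg bond order in the IAO basis, by charge the IAO charge, at B3LYP-D3(BJ)/def2-SVP. The new contacts show a bond order of 0.27 for N4-C5 at the transition state and a bond order of 0.29 for N9-C8. Inside the two partners we read a bond order of 2.15 for N6-N9 and a bond order of 2.47 for C5-C8. Now we can ask how far along the new bonds stand. N4-C5 stands at 21% of its change in bond order, and N9-C8 stands at 22% of its change in bond order. At the transition state, N9-C8 and N4-C5 are about equally far along, with a synchronicity of 0.99 at the transition state. As to where the saddle point stands on the path, the blind forecast that the transition state would be central does not hold: the saddle point is early. Along the path the bonds change in one stage.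

Let us look at the orbitals of the two molecules next. We mark the HOMO of partner A at -6.4 eV at B3LYP-D3(BJ)/def2-SVP and the LUMO of partner B at -1.3 eV at B3LYP-D3(BJ)/def2-SVP. Beside them go the HOMO of partner B at -9.6 eV at B3LYP-D3(BJ)/def2-SVP and the LUMO of partner A at -1.3 eV at B3LYP-D3(BJ)/def2-SVP. Pairing them across the board, the gap from the HOMO of partner B to the LUMO of partner A at B3LYP-D3(BJ)/def2-SVP, 8.3 eV, is larger than the gap from the HOMO of partner A to the LUMO of partner B at B3LYP-D3(BJ)/def2-SVP, 5.1 eV.

That leaves the energy, the part of the board we have kept clear until now. The level is ωB97M-V/def2-TZVP//B3LYP-D3(BJ)/def2-SVP in the gas phase, the energies are given in free energy (low modes after Grimme, 1 M) and a barrier is counted from the separated molecules, unless something else is named. We pull the saddle point apart into its two pieces and ask what each shape costs and what the contact returns. The 16.2 kcal/mol of electronic energy to distort partner A, the 10.1 kcal/mol of electronic energy to distort partner B and the electronic interaction energy of -18.0 kcal/mol between them add up to the barrier of 8.3 kcal/mol in electronic energy above the separated molecules at B3LYP-D3(BJ)/def2-SVP in the gas phase.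

The whole step, from one side of the drawing to the other, comes with a reaction energy of -59.4 kcal/mol at ωB97M-V/def2-TZVP//B3LYP-D3(BJ)/def2-SVP in the gas phase, in free energy (low modes after Grimme, 1 M), between the separate, relaxed molecules of the two sides. For the number we set out for, the calculation gives a 26.5 kcal/mol barrier at ωB97M-V/def2-TZVP//B3LYP-D3(BJ)/def2-SVP in the gas phase, in free energy (low modes after Grimme, 1 M), above the separated molecules. The blind forecast of 26.0 kcal/mol for the barrier in free energy (low modes after Grimme, 1 M) above the separated molecules at ωB97M-V/def2-TZVP//B3LYP-D3(BJ)/def2-SVP in the gas phase was 0.5 kcal/mol too low, which counts as a hit.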